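Question: which bonds change, and between which labelled atoms, in the step `C/[CH:4]=[CH:2]/[CH2:8][CH2:1]/[CH:9]=[CH:6]/C(N)=O>>C[C@@H:4]([CH:2]=[CH2:8])[C@H:6](C(N)=O)[CH:9]=[CH2:1]`, and what barrier does the calculation give for it?

C4-C6 has to be made and C8-C1 has to be broken. As drawn, from left to right, this step is a Cope rearrangement.

The reactant is an open chain of eight carbons, with a methyl group at one end and a primary amide group at the other. Its two carbon-carbon double bonds are C4-C2 and C9-C6, both drawn trans. Two methylene carbons, C8 and C1, stand between them and are joined by the C8-C1 bond. The reacting atoms therefore run along the chain as C4, C2, C8, C1, C9 and C6. Of these, C4 bears the methyl group and one hydrogen, and C6 bears the amide group, through its carbonyl carbon, and one hydrogen. C2 and C9 bear one hydrogen each, and C8 and C1 bear two each.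

At the saddle point these six reacting atoms form a ring, and its shape is a boat. C4-C6 forms and C8-C1 breaks in the same step. C4-C2 drops to a single bond, and so does C9-C6. C2-C8 rises to a double bond, and so does C1-C9.

The product is a branched molecule whose new bond, C4-C6, joins two stereocentres. C4 now bears the methyl group, one hydrogen and a vinyl group, which ends in C8. C6 now bears the amide group, one hydrogen and a vinyl group, which ends in C1.

The geometries come from B3LYP-D3(BJ)/def2-SVP; the barriers, electronic energies in the gas phase, count from the reactant at its lowest located minimum. 39.6 kcal/mol at B3LYP-D3(BJ)/def2-SVP, 39.0 kcal/mol at B3LYP-D3(BJ)/def2-TZVP: this step's barrier moves by -0.6 kcal/mol between the two. For that change the class's median is -0.3 kcal/mol over 506 steps computed alike; eight of ten lie between -1.0 kcal/mol and +0.7 kcal/mol; this step lies inside that span. The class's median move, -0.3 kcal/mol, is small: what counts on a next step of this class computed alike is the allowance: the barrier at B3LYP-D3(BJ)/def2-SVP with the median added came within 1.0 kcal/mol of the barrier at B3LYP-D3(BJ)/def2-TZVP in eight of ten or more of these steps. Tried on this step: 39.3 kcal/mol expected, 39.0 kcal/mol found at B3LYP-D3(BJ)/def2-TZVP: off by 0.3 kcal/mol, inside the allowance. With the geometries unchanged, a better level, ωB97M-V/def2-TZVP, gives this step a barrier of 47.6 kcal/mol.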